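Start with what the forecaster could see. It had the structures, the bonds that change, the level, the medium and the question. It could see no number from the calculation. I take the same view and read the drawing myself.

`Cl/[C:8]([CH:2]=[CH2:6])=[CH:1]/[CH3:5]>>Cl/[C:8](=[CH:2]/[CH3:6])[CH:1]=[CH2:5]`

I walk along the left side. C5 is a methyl carbon, and H5 is one of its hydrogens. C5 is joined to C1. C1 is double-bonded to C8. C8 carries the chlorine and is joined to C2. C2 is double-bonded to C6, a methylene end. That gives a chain of five carbons: C5, C1, C8, C2, C6. The chlorine sits on the middle one.

Now the right side. The former H5 sits on C6, and C5 has become the methylene end. So H5-C5 breaks and H5-C6 forms. That is one bond formed and one broken. In the drawing, C5-C1 rises to a double bond and C1-C8 drops to a single bond. C8-C2 rises to a double bond and C2-C6 drops to a single bond. I commit to that reading of the atoms.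

As drawn, from left to right, this step is a [1,5]-sigmatropic hydrogen shift.

The molecules on the two sides of this step are the same, though atoms have changed places: the step is degenerate.

Next comes the forecaster's reasoning, in order. The forecaster reasoned that the two ends were electronically equivalent. It reasoned that the chlorine on C8 would leave the symmetry between them intact. The forecaster concluded that the transition state must be symmetric. H5 should be shared equally between C5 and C6. Both partial bonds should be stretched to the same length. The position along the path should be central, neither early nor late.

The barrier needed a separate argument. The forecaster thought that a cyclic movement of electrons would be thermally allowed and would give the transition state some stabilization. It also expected costs. The hydrogen would have a long distance to travel. The chain would lose some conjugation. The partial bonds would be weak. The forecaster inferred its figure for the barrier from these costs.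

Now I turn to the calculation, one question at a time. What happens to the bond that breaks? The calculation starts from an H5-C5 distance of 1.10 Å at the reactant end of the path. Next comes an H5-C5 distance of 1.43 Å at the transition state. The forecast of 1.43 Å for H5-C5 proved exactly right, which counts as a hit.

What about the bond that forms? The optimised structure has an H5-C6 distance of 1.43 Å. The forecast of 1.43 Å for H5-C6 proved exactly right, which counts as a hit. The path closes on an H5-C6 distance of 1.10 Å at the product end of the path.

Lengths are one measure. Bond orders are the next. The bond orders are of Wiberg's kind, in the IAO basis and the charges are IAO charges, at B3LYP-D3(BJ)/def2-SVP. The two bonds to the hydrogen show a bond order of 0.46 for H5-C5 at the transition state and a bond order of 0.46 for H5-C6. I go on to the carbon chain. Its outer bonds have a bond order of 1.39 for C5-C1 and a bond order of 1.39 for C2-C6. Its inner bonds have a bond order of 1.43 for C8-C2 and a bond order of 1.43 for C1-C8.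

How far has the shift come at the top? H5-C5 has covered 52% of the way to its product bond order, and H5-C6 has covered 48% of the way to its product bond order. On average the two forming and breaking bonds stand at 50% of their change in bond order. The blind forecast that the transition state would be central holds: the transition state is central. H5-C5 and H5-C6 are about equally far along at the transition state. The calculation assigns a synchronicity of 0.97 at the transition state. The path has a single stage.

I look at the charges next, each atom at two points. The hydrogen goes from H5 with a charge of 0.14 e at the reactant end of the path to H5 with a charge of 0.14 e at the transition state. The carbon it leaves goes from C5 with a charge of -0.39 e at the reactant end of the path to C5 with a charge of -0.34 e at the transition state. The carbon it reaches goes from C6 with a charge of -0.28 e at the reactant end of the path to C6 with a charge of -0.34 e at the transition state.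

That leaves the energy. Energies are given in electronic energy at ωB97M-V/def2-TZVP//B3LYP-D3(BJ)/def2-SVP in the gas phase and a barrier is counted from the minimum at the reactant end of the path, unless something else is named. The two ends of the path come first, and the calculation places them at a reaction energy of 0.0 kcal/mol in electronic energy between the minima at the two ends of the path at ωB97M-V/def2-TZVP//B3LYP-D3(BJ)/def2-SVP in the gas phase.

How high is the climb between them? The computed path has a barrier that comes to 37.6 kcal/mol in electronic energy above the minimum at the reactant end of the path at ωB97M-V/def2-TZVP//B3LYP-D3(BJ)/def2-SVP in the gas phase. The blind forecast of 37.0 kcal/mol for the barrier in electronic energy above the minimum at the reactant end of the path at ωB97M-V/def2-TZVP//B3LYP-D3(BJ)/def2-SVP in the gas phase proved 0.6 kcal/mol too low, which counts as a hit.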